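Which groups stand at the reacting atoms of the step `C[Se@:7](=[O:2])[C:4](C)(C)[CH2:6]c1cccnc1>>C[Se:7][OH:2].C[C:4](C)=[CH:6]c1cccnc1`, and which bonds are new and which are gone on the product side?

The step drawn here, read from left to right, is a selenoxide syn elimination.

In the reactant `C[Se@:7](=[O:2])[C:4](C)(C)[CH2:6]c1cccnc1`, selenium Se7 is a stereocentre as drawn and carries three partners: a methyl group, oxygen O2 through a double bond, and carbon C4. C4 bears two methyl groups besides Se7 and C6. C6 is a methylene carbon that holds H6, a second hydrogen and a pyridine ring; the ring is joined through a carbon separated from the ring nitrogen by one ring carbon.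

The product side consists of two molecules. The first, `C[Se:7][OH:2]`, has a methyl group and O2 on Se7, with a single bond drawn between Se7 and O2, and the former H6 on O2. The second, `C[C:4](C)=[CH:6]c1cccnc1`, is an alkene: C4 carries the two methyl groups, and C6 carries the pyridine ring and one hydrogen.

H6 passes from C6 to O2: H6-O2 is the new bond and H6-C6 is gone. C4-Se7 is gone as well, and C6-C4 rises to a double bond.

By reaction energy is meant the difference between the separate, relaxed molecules of the two sides; the comparison is of electronic energies in the gas phase; only the level of the energy changes: the geometries are those of B3LYP-D3(BJ)/def2-SVP.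

This step's reaction energy is 0.7 kcal/mol at M06-2X/def2-TZVP and 2.0 kcal/mol at ωB97M-V/def2-TZVP: the reaction energy shifts by +1.3 kcal/mol.

Over 99 counted steps of this class, the same change of level shifts the reaction energy by +1.0 kcal/mol in the median, by +0.6 kcal/mol to +1.4 kcal/mol in eight of ten; among those counted, this step lies inside that span.

With a further step of this class in hand, the estimate of the reaction energy at ωB97M-V/def2-TZVP is the value at M06-2X/def2-TZVP plus 1.0 kcal/mol; the margin is 0.4 kcal/mol, as far as that span reaches from the median; that margin is on the change of level alone.

Applied to this step, the rule turns 0.7 kcal/mol into 1.7 kcal/mol (plus 1.0 kcal/mol); the calculation at ωB97M-V/def2-TZVP has 2.0 kcal/mol, 0.3 kcal/mol away, inside the margin.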